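`C=[C:9](O)/[C:7](C)=[C:5](/N)[OH:8]`

A: Read the reactant as drawn, `C=[C:9]([OH:1])/[C:7](C)=[C:5](/N)O`. C9 bears a hydroxyl group, O1, and a terminal methylene group. C7 bears a methyl group. C5 bears an amino group and a second hydroxyl group, which the labelling of the other channel calls O8.

B: And C7 sits between C9 and C5. What are the two ways on from here?

A: Channel 1 is `C=[C:9]([OH:1])/[C:7](C)=[C:5](/N)O>>C=[C:9]=[C:7](C)[C:5](N)(O)[OH:1]`. The hydroxyl oxygen changes carbon: C9-O1 breaks and C5-O1 forms. In the drawn product C9-C7 rises to a double bond, C5-C7 drops to a single bond, and C5 bears the amino group and two hydroxyl groups.

B: One molecule on the product side, then. And channel 2?

A: Channel 2 is `C=[C:9](O)/[C:7](C)=[C:5](/N)[OH:8]>>C[C:7]#[C:5]N.C=[C:9](O)[OH:8]`. C9-C7 breaks, C5-O8 breaks, and C9-O8 forms. Two molecules result, `CC#CN` and `C=C(O)O`. In both channels the reacting atoms form a ring of four atoms at the saddle point.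

B: What would one expect from the drawings alone?

A: The forecaster reasoned that the migrating oxygen could grip both carbons with its lone pairs. It thought that the amino and hydroxyl groups on C5 would stabilise positive charge there. It also reasoned that channel 1 would exchange one sigma bond for another. For channel 2 the forecaster argued that two sigma bonds, one of them between carbons, would have to break. It expected a triple bond developing inside a bent four-membered ring to be poorly stabilised. The forecaster expected that channel 1 would have the lower barrier, with a clear gap.

B: Conventions before any energy, please.

A: For the energies, barriers are counted from the reactant as the data set optimised it on its own; unless something else is named they are given in electronic energy, in the gas phase, at B3LYP-D3/TZVP. The energies are the RGD1 data set's own, at B3LYP-D3/TZVP; the set assigned each saddle point to its reaction with a trained classifier and reports no path followed from any of them at a DFT level; bond orders and charges are ours, at B3LYP-D3(BJ)/def2-SVP on the data set's geometries. On which barrier stands where: the blind forecast that channel 1 would have the lower barrier holds: the barrier in electronic energy at B3LYP-D3/TZVP in the gas phase (above the reactant as the data set optimised it on its own) on channel 2, 87.8 kcal/mol, is higher than that on channel 1, 57.3 kcal/mol.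

B: And the size of the gap?

A: The blind forecast of 15.0 kcal/mol for the gap by which channel 1 would lie below the other, both barriers taken in electronic energy at B3LYP-D3/TZVP in the gas phase (above the reactant as the data set optimised it on its own), came out 15.5 kcal/mol too small. Between the two barriers told, the barrier in electronic energy at B3LYP-D3/TZVP in the gas phase (above the reactant as the data set optimised it on its own) of channel 2 lies 30.5 kcal/mol above that of channel 1. No winner is named among these channels: the data set holds further channels from this reactant that are not told here.

B: Now the geometries. What does the ring look like in channel 1?

A: There C5-O1 at the transition state of channel 1, 1.97 Å, is longer than C9-O1, 1.87 Å.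

B: And in channel 2?

A: The optimised saddle point has 1.73 Å for C9-O8 and 1.56 Å for C9-C7 and 2.28 Å for C5-O8 at the transition state of channel 2.

B: Lengths alone tell me nothing about how far each bond has changed. Which measure is used?

A: For that, bond orders are Wiberg bond orders in the IAO basis, at B3LYP-D3(BJ)/def2-SVP on the data set's geometries. In channel 1, on average the two forming and breaking bonds stand at 48% of their change in bond order at the transition state of channel 1. In channel 2, on average the three forming and breaking bonds stand at 51% of their change in bond order at the transition state of channel 2. On position, the transition state is central in both channels.

B: Do the three bonds of channel 2 share that average evenly?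

A: Among them, at the transition state of channel 2, C9-O8 is less advanced than C5-O8, and at the transition state of channel 2, C9-C7 is less advanced than C9-O8.

B: How does that spread compare between the channels?

A: In one figure, the synchronicity at the transition state of channel 2, 0.67, is smaller than that at the transition state of channel 1, 0.79.

B: And the product sides?

A: In the calculation, the reaction energy in electronic energy at B3LYP-D3/TZVP in the gas phase (between the molecules of the two sides, each as the data set optimised it on its own) on channel 1, 9.5 kcal/mol, is lower than that on channel 2, 45.3 kcal/mol.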